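`C[CH2:1][OH:5].FC(F)(F)[C:8](c1ccoc1)=[O:7]`

Look first at what sits on the reacting atoms. C1 bears a methyl group, the hydroxyl oxygen O5 and the hydrogen H1, and H5 sits on O5. C8 bears a trifluoromethyl group, a furan ring and the oxygen O7, drawn with a double bond. Here is the step: `C[CH2:1][OH:5].FC(F)(F)[C:8](c1ccoc1)=[O:7]>>C[CH:1]=[O:5].FC(F)(F)[C@H:8](c1ccoc1)[OH:7]`. The step drawn here, read from left to right, is an uncatalysed transfer of two hydrogens from an alcohol to a carbonyl group.

Which bonds change? H1-C1 breaks and H1-C8 forms; O5-H5 breaks and H5-O7 forms. C1-O5 rises to a double bond, and C8-O7 drops to a single bond.

What would you guess from the drawing alone? The forecaster reasoned that both hydrogens must move at once with no metal or acid to organize the two ends. It thought the trifluoromethyl group would make C8 a better acceptor and bring the barrier down. The furan ring was thought to donate into the carbonyl and partly counteract that activation. The forecaster expected the loss of bonds on the ethanol side to be costly. It expected that adding the two hydrogens across the ketone's carbonyl would be quite favourable. The forecaster concluded that the step should release energy on balance.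

Now to the calculation. The setting, unless another is named: electronic energy, ωB97M-V/def2-TZVP//B3LYP-D3(BJ)/def2-SVP, the gas phase, with a barrier measured from the separated molecules.

How high is the saddle point? The calculation gives a 27.4 kcal/mol barrier above the separated molecules, in electronic energy at ωB97M-V/def2-TZVP//B3LYP-D3(BJ)/def2-SVP in the gas phase. The blind forecast of 38.0 kcal/mol for the barrier in electronic energy above the separated molecules at ωB97M-V/def2-TZVP//B3LYP-D3(BJ)/def2-SVP in the gas phase lies 10.6 kcal/mol over the calculated value.

That is only the first rung of a ladder, so climb it with me. Next comes a 24.1 kcal/mol barrier above the separated molecules, in electronic energy with zero-point energy at ωB97M-V/def2-TZVP//B3LYP-D3(BJ)/def2-SVP in the gas phase.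

What is the enthalpy of activation? It is the heat that must go in at constant pressure to carry the reactants to the transition state, with no entropy term in it. For this step you get a 23.4 kcal/mol barrier above the separated molecules, in enthalpy at ωB97M-V/def2-TZVP//B3LYP-D3(BJ)/def2-SVP in the gas phase.

And free energy? Here you meet a 36.9 kcal/mol barrier above the separated molecules, in free energy (harmonic, 1 atm) at ωB97M-V/def2-TZVP//B3LYP-D3(BJ)/def2-SVP in the gas phase. Grimme's treatment of the low modes brings a 37.4 kcal/mol barrier above the separated molecules, in free energy (low modes after Grimme, 1 atm) at ωB97M-V/def2-TZVP//B3LYP-D3(BJ)/def2-SVP in the gas phase. A change of standard state gives a 35.0 kcal/mol barrier above the separated molecules, in free energy (harmonic, 1 M) at ωB97M-V/def2-TZVP//B3LYP-D3(BJ)/def2-SVP in the gas phase, and with the low modes treated that way, a 35.5 kcal/mol barrier above the separated molecules, in free energy (low modes after Grimme, 1 M) at ωB97M-V/def2-TZVP//B3LYP-D3(BJ)/def2-SVP in the gas phase.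

From where have you been counting? The same saddle point also carries a 34.6 kcal/mol barrier above the complex of the two partners, in electronic energy at ωB97M-V/def2-TZVP//B3LYP-D3(BJ)/def2-SVP in the gas phase. In free energy this start yields a 32.3 kcal/mol barrier above the complex of the two partners, in free energy (harmonic, 1 M) at ωB97M-V/def2-TZVP//B3LYP-D3(BJ)/def2-SVP in the gas phase. Counted from the complex of the two partners the barrier in electronic energy at B3LYP-D3(BJ)/def2-SVP in the gas phase is 12.3 kcal/mol higher than counted from the separated molecules. One caution: in a basis of this size each partner borrows the other's basis functions once the two are close, which lowers the complex and the transition state by a few kcal/mol against the separated molecules (basis-set superposition).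

Where does the step lead? The path shows a reaction energy of -4.5 kcal/mol between the minima at the two ends of the path, in electronic energy at ωB97M-V/def2-TZVP//B3LYP-D3(BJ)/def2-SVP in the gas phase. The same path has a reaction energy of -2.1 kcal/mol between the minima at the two ends of the path, in electronic energy at B3LYP-D3(BJ)/def2-SVP in the gas phase. The two sides show a reaction energy of -2.5 kcal/mol between the separate, relaxed molecules of the two sides, in electronic energy at ωB97M-V/def2-TZVP//B3LYP-D3(BJ)/def2-SVP in the gas phase. The blind forecast of -5.0 kcal/mol for the reaction energy in electronic energy between the separate, relaxed molecules of the two sides at ωB97M-V/def2-TZVP//B3LYP-D3(BJ)/def2-SVP in the gas phase lies 2.5 kcal/mol under the calculated value.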